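The bonds to make and break, named by atom label, stand in `C[C@H](Cl)[CH:9]=[O+:6][BH3-:4]>>C[C@H](Cl)[CH2:9][O:6][BH2:4]`: H4-C9 forms and B4-H4 breaks. The step drawn here, read from left to right, is a hydride shift from boron to carbon in the Lewis adduct of a borane and a carbonyl compound. On the left is an aldehyde with its oxygen, O6, bound to boron, B4. C9 carries one hydrogen, a double bond to O6 and a neighbouring carbon that bears a chlorine, a methyl group and a hydrogen, with its configuration drawn. O6 has a formal plus charge and B4 a formal minus charge. B4 holds three hydrogens, H4 among them. On the right, the molecule is neutral, with both formal charges gone. C9-O6 drops to a single bond. C9 is now a methylene carbon that holds the former H4 and its original hydrogen, and B4 holds two hydrogens. Barriers are heights above the reactant at its lowest located minimum; barriers are told in electronic energy, at B3LYP-D3(BJ)/def2-SVP; the structures are the gas-phase ones throughout, and a solvent model is laid on them in single-point calculations. The barrier of this step is 15.5 kcal/mol in the gas phase, 19.0 kcal/mol in a conductor-like polarizable continuum model of acetonitrile: the change of medium shifts the barrier by +3.5 kcal/mol. Across the 257 steps counted in this class, the shift of the barrier has +2.8 kcal/mol as its median and +2.0 kcal/mol to +3.4 kcal/mol as the span of eight in ten; this step belongs to those counted and lies above that span. Where a further step of this class comes in, its barrier in the gas phase plus 2.8 kcal/mol stands for the one in the conductor-like model of acetonitrile, in most cases within 0.8 kcal/mol (so far does the span reach from its median); the margin tells how well the one medium's barrier can stand in for the other's, nothing on the continuum model's accuracy. Carried out on this step, the rule gives 15.5 kcal/mol plus 2.8 kcal/mol, that is 18.3 kcal/mol; in the conductor-like model of acetonitrile the calculation finds 19.0 kcal/mol; the gap, 0.7 kcal/mol, lies inside the margin; without the 2.8 kcal/mol of the rule the gap is 3.5 kcal/mol; a step past the span's end nearer the median may still be inside the margin, which goes by the longer side.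

How often such an estimate holds was counted on some computed cases of the class; for further cases it may hold less often.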